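Take the two molecules as drawn, with the reacting atoms labelled: `Clc1cccc([C:3]#[CH:4])c1.C1CO[BH:1]O1>>Clc1cccc([C:3](=[CH2:4])[B:1]2OCCO2)c1`. As drawn, from left to right, this step is a hydroboration of an alkyne by a free monomeric borane, boron and hydrogen adding to one side over four centres. What sits at the reacting atoms of the alkyne `[CH:4]#[C:3]c1cccc(Cl)c1`? C3 carries a benzene ring, and on that ring the chlorine stands meta to the carbon that holds C3; C4 carries one hydrogen. And what do you find in the borane `[BH:1]1OCCO1`? You see a five-membered ring of B1, two oxygens and two methylene carbons, with both oxygens bonded to B1 and H1 as the third atom on boron. Which bonds change? Two bonds form, C3-B1 and C4-H1, and one breaks, B1-H1. What is new in the product `[CH2:4]=[C:3]([B:1]1OCCO1)c1cccc(Cl)c1`? C3 now bears the boron of the five-membered ring beside the benzene ring, C4 is a methylene end carrying the former H1, and C3-C4 is drawn as a double bond. Electronic energies in the gas phase, barriers from the separated molecules; both levels on geometries from B3LYP-D3(BJ)/def2-SVP. From M06-2X/def2-TZVP to ωB97M-V/def2-TZVP this step's barrier goes from 34.9 kcal/mol to 34.2 kcal/mol: by -0.7 kcal/mol. Of its class 126 steps are computed alike: for them that move has a median of -0.7 kcal/mol, and eight of ten lie between -1.6 kcal/mol and -0.2 kcal/mol: this step lies inside that span. The class moves by -0.7 kcal/mol in the median, by less than its allowance; on a single step the median may help or not; for a next step computed alike expect the barrier at ωB97M-V/def2-TZVP within 0.9 kcal/mol of its barrier at M06-2X/def2-TZVP plus the class's median: eight of ten or more of the steps counted came within the allowance. With nothing added this step's barriers at M06-2X/def2-TZVP and at ωB97M-V/def2-TZVP lie 0.7 kcal/mol apart; the sum comes to 34.2 kcal/mol with the median, 0.0 kcal/mol away: within the allowance. This step does not belong to the 126 steps counted.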